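`CC(C)(C#N)[S:7]C.C[C:4](=[O:3])[O:1][OH:2]`

Let me start with what is drawn. Sulfur S7 carries a methyl group on one side. On the other side it carries a carbon with two methyl groups and a cyano group. In the second molecule, O2 holds H2 and is bonded to O1. O1 is bonded to C4, and C4 also carries a methyl group and the doubly bonded O3. I write the step out: `CC(C)(C#N)[S:7]C.C[C:4](=[O:3])[O:1][OH:2]>>CC(C)(C#N)[S@@:7](C)=[O:2].C[C:4]([OH:3])=[O:1]`. The step drawn here, read from left to right, is an oxidation of a sulfide or thiophene at sulfur by a peracid. The barrier is computed for the neutral sulfide and the neutral peracid in the gas phase, so it gives no rate, and this step alone does not show how a sulfide compares with its sulfoxide.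

Now I read the bonds. S7-O2 forms. O2-O1 breaks. O2-H2 breaks and H2-O3 forms, so H2 passes from O2 to O3. In the drawn product, O1-C4 rises to a double bond and C4-O3 drops to a single bond. O1 and O3 both stay on C4. S7 keeps both of its carbon neighbours. That settles the structures.

Next I fix the geometries. The saddle point and the minima on both sides were optimised at B3LYP-D3(BJ)/def2-SVP. Every other level I use is a single point on those geometries. How high is the barrier of this step? How much does that number change from one level to another? And what happens to the reaction energy? I need a setting to count in. The setting, unless another is named: electronic energy, B3LYP-D3(BJ)/def2-SVP, the gas phase, with a barrier measured from the separated molecules.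

I take the shifts one at a time and begin with the dispersion term. At B3LYP-D3(BJ)/def2-SVP, in electronic energy, the D3(BJ) dispersion term lowers the barrier, counted from the separated molecules, by 4.9 kcal/mol. I hold the geometries still and change only the level. Set against B3LYP-D3(BJ)/def2-SVP, M06-2X/6-31G(d)//B3LYP-D3(BJ)/def2-SVP raises the barrier, counted from the separated molecules, by 14.5 kcal/mol; both barriers are in electronic energy in the gas phase. I write that down and go on. Set against B3LYP-D3(BJ)/def2-SVP, PBE0-D3(BJ)/def2-SVP//B3LYP-D3(BJ)/def2-SVP raises the barrier, counted from the separated molecules, by 4.0 kcal/mol; both barriers are in electronic energy in the gas phase. Two levels remain. Set against B3LYP-D3(BJ)/def2-SVP, ωB97M-V/def2-TZVP//B3LYP-D3(BJ)/def2-SVP raises the barrier, counted from the separated molecules, by 12.3 kcal/mol; both barriers are in electronic energy in the gas phase. One more to go. Set against B3LYP-D3(BJ)/def2-SVP, ωB97X-D/def2-SVP//B3LYP-D3(BJ)/def2-SVP raises the barrier, counted from the separated molecules, by 10.7 kcal/mol; both barriers are in electronic energy in the gas phase.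

Those were the shifts. Now I want the barriers themselves, in the same order. On the geometries optimised at B3LYP-D3(BJ)/def2-SVP, the saddle point's and those of the minima on both sides, the barrier in electronic energy above the separated molecules in the gas phase comes to 4.2 kcal/mol at B3LYP-D3(BJ)/def2-SVP, 9.1 kcal/mol at B3LYP/def2-SVP, 18.7 kcal/mol at M06-2X/6-31G(d), 8.2 kcal/mol at PBE0-D3(BJ)/def2-SVP, 16.5 kcal/mol at ωB97M-V/def2-TZVP and 14.9 kcal/mol at ωB97X-D/def2-SVP.

Now the reaction energies, again in the same order of levels. The geometry's own level has a -32.7 kcal/mol reaction energy in electronic energy between the separate, relaxed molecules of the two sides at B3LYP-D3(BJ)/def2-SVP in the gas phase. Beside it I put a -31.3 kcal/mol reaction energy in electronic energy between the separate, relaxed molecules of the two sides at B3LYP/def2-SVP//B3LYP-D3(BJ)/def2-SVP in the gas phase. Then I write down a -31.7 kcal/mol reaction energy in electronic energy between the separate, relaxed molecules of the two sides at M06-2X/6-31G(d)//B3LYP-D3(BJ)/def2-SVP in the gas phase, and next a -33.2 kcal/mol reaction energy in electronic energy between the separate, relaxed molecules of the two sides at PBE0-D3(BJ)/def2-SVP//B3LYP-D3(BJ)/def2-SVP in the gas phase. The remaining two are a -43.8 kcal/mol reaction energy in electronic energy between the separate, relaxed molecules of the two sides at ωB97M-V/def2-TZVP//B3LYP-D3(BJ)/def2-SVP in the gas phase and a -32.2 kcal/mol reaction energy in electronic energy between the separate, relaxed molecules of the two sides at ωB97X-D/def2-SVP//B3LYP-D3(BJ)/def2-SVP in the gas phase.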